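Notes to self on the carbene step. In `F[C:9]F`, C9 carries two fluorine atoms and nothing else, so it has two neighbours. The other partner is `Br[C:1]1=[CH:5]CCCC1`. There C1 bears a bromine atom and C5 bears a hydrogen, and the two are joined by the ring double bond. Each of them also has one methylene neighbour in the ring. Four methylene groups complete that ring, which has six atoms as drawn.

The whole step as drawn: `F[C:9]F.Br[C:1]1=[CH:5]CCCC1>>F[C:9]1(F)[C@@:1]2(Br)CCCC[C@@H:5]12`.

As drawn, from left to right, this step is an addition of a singlet carbene to an alkene (cyclopropanation).

Now the product side. C9 is bonded to both C1 and C5 and keeps its two fluorine atoms. C1 keeps its bromine and C5 keeps its hydrogen. Nothing leaves: every atom of the two partners is still there. C9-C1 forms, C9-C5 forms, and C1-C5 drops to a single bond. Counting neighbours, C9 goes from two to four, C1 from three to four and C5 from three to four. The drawn product has a new three-membered ring sharing one edge with the six-membered ring. C9, C1 and C5 are the corners of the new ring, and C1-C5 is the shared edge. C1 has no hydrogen on either side of the arrow, and C5 has one on both sides.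

What stays open from the drawing is how high the path goes and where on it the transition state falls. Conventions come next. The level is B3LYP-D3(BJ)/def2-SVP in the gas phase and the energies are given in electronic energy, unless something else is named; a barrier is counted from the complex of the two partners. The bond orders are of Wiberg's kind, in the IAO basis and the charges are IAO charges.

The atoms to watch along the path are C9, C1 and C5. 23% of the way along the stretch of the path in which the bonds change the electronic energy at B3LYP-D3(BJ)/def2-SVP in the gas phase lies 4.9 kcal/mol above the complex of the two partners; C9-C1 measures 2.69 Å (bond order 0.15), C9-C5 measures 2.24 Å (0.22).

Where does the transition state lie? The transition state comes at 41% of the stretch of the path in which the bonds change. Judged by how far the bond changes have come at the transition state, 41% on average (under 40% early, over 60% late), the transition state is central; the per cent of the stretch says where it lies on the way, which is another measure.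

How high is that transition state? The calculation gives a barrier of 7.4 kcal/mol in electronic energy above the complex of the two partners at B3LYP-D3(BJ)/def2-SVP in the gas phase. Right beside it stands a barrier of 13.4 kcal/mol in electronic energy above the complex of the two partners at ωB97M-V/def2-TZVP//B3LYP-D3(BJ)/def2-SVP in the gas phase.

The path has a single stage.

Back to C9-C1 and C9-C5 on the other side of the transition state. 77% of the way along the stretch of the path in which the bonds change the electronic energy at B3LYP-D3(BJ)/def2-SVP in the gas phase lies 0.6 kcal/mol above the complex of the two partners; C9-C1 measures 2.11 Å (bond order 0.64), C9-C5 measures 1.51 Å (0.95). At 77% of that stretch the path is not yet at its end: the energy there lies 45.0 kcal/mol above the minimum at the product end of the path. The calculation finds a reaction energy in electronic energy between the minima at the two ends of the path at B3LYP-D3(BJ)/def2-SVP in the gas phase that comes to -44.4 kcal/mol.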